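What can be trusted before any calculation? Only the drawing. For one member it reads `C=C(N(C)C(C)=O)/[CH:2]=[CH:1]\[CH:9]=[CH:3]/[CH3:8]>>C=C(N(C)C(C)=O)[CH2:2]/[CH:1]=[CH:9]\[CH:3]=[CH2:8]`. H8 leaves the methyl carbon C8 and ends on C2, the chain carbon that carries the substituted alkene carbon. H8-C8 breaks and H8-C2 forms, while C9-C1 and C8-C3 rise to double bonds and C1-C2 and C3-C9 drop to single bonds.

Which group was changed, and where does it sit? The molecule `C=C(/[CH:2]=[CH:1]\[CH:9]=[CH:3]/[CH3:8])N(C)C(C)=O` has the acetyl(methyl)amino group on that alkene carbon, and `C=C(/[CH:2]=[CH:1]\[CH:9]=[CH:3]/[CH3:8])c1ccc([N+](=O)[O-])cc1` has the 4-nitrophenyl group in the same place. Neither group sits on an atom that gains or loses a bond: each stands next to C2, the atom that takes up H8. Everything from C2 to C8 is drawn alike in both. Two things have to be known about this change: its direction and its size.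

The forecaster reasoned that the group would act mainly on C2. The forecaster mistakenly expected the nitrogen lone pair, which in fact donates to the alkene's terminal carbon, to push electron density through the alkene onto C2, and on that premise it reasoned that a slightly positive migrating hydrogen would arrive there more readily. The 4-nitrophenyl group should pull density away from C2, and its conjugation with the triene should anchor the reactant. The forecaster concluded that the acetyl(methyl)amino member would have the lower barrier, and it guessed the size of the gap.

First the terms of the comparison: unless the sentence names something else, read every energy as electronic energy at ωB97M-V/def2-TZVP on geometries from B3LYP-D3(BJ)/def2-SVP in the gas phase and every barrier as measured from the reactant at its lowest located minimum. On the direction of the effect, the blind forecast that the acetyl(methyl)amino member would have the lower barrier does not hold: the barrier in electronic energy above the reactant at its lowest located minimum at ωB97M-V/def2-TZVP//B3LYP-D3(BJ)/def2-SVP in the gas phase for the 4-nitrophenyl member, 40.0 kcal/mol, is lower than that for the acetyl(methyl)amino member, 41.5 kcal/mol. The blind forecast of 2.0 kcal/mol for the gap by which the acetyl(methyl)amino member would lie below the other, both barriers taken in electronic energy above the reactant at its lowest located minimum at ωB97M-V/def2-TZVP//B3LYP-D3(BJ)/def2-SVP in the gas phase, came out 3.5 kcal/mol too large. What does the one change do to the barrier? In the calculation, the barrier in electronic energy above the reactant at its lowest located minimum at ωB97M-V/def2-TZVP//B3LYP-D3(BJ)/def2-SVP in the gas phase of the acetyl(methyl)amino member lies 1.5 kcal/mol above that of the 4-nitrophenyl member.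

A gap between two barriers leaves open what the bonds are doing at each transition state. A yardstick is needed for that: the bond orders are of Wiberg's kind, in the IAO basis and the charges are IAO charges, at B3LYP-D3(BJ)/def2-SVP. The group stands next to C2. The bond to ask about is H8-C2, with H8-C8 as its partner in the transfer. H8-C8 and H8-C2 are about equally far along at the transition state of the acetyl(methyl)amino member. That has to be checked for the 4-nitrophenyl member as well: at the transition state of the 4-nitrophenyl member, H8-C8 and H8-C2 are about equally far along.

Is either transition state nearer one end of the path? The transition state is central in both members. And the progress of each bond and the charges on the reacting atoms? The two members are about the same in the share of its change in bond order that H8-C2 has made, the share of its change in bond order that H8-C8 has made, the charge on H8, the charge on C8 and the charge on C2, all at the transition state.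

Where does the step end in the calculation? The reaction energy in electronic energy between the reactant and the product, each at its lowest located minimum at ωB97M-V/def2-TZVP//B3LYP-D3(BJ)/def2-SVP in the gas phase for the 4-nitrophenyl member, 2.4 kcal/mol, and that for the acetyl(methyl)amino member, 2.6 kcal/mol, are about the same.

One check remains: how far do the two barriers hang on the level? On the calculation's second set of energies, the barrier in electronic energy above the reactant at its lowest located minimum at B3LYP-D3(BJ)/def2-SVP in the gas phase for the acetyl(methyl)amino member, 40.1 kcal/mol, is higher than that for the 4-nitrophenyl member, 37.9 kcal/mol.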